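`C[N:1]1[C:9](=[O:7])[C:4](=O)[C:2](Cl)=[C:6]1C1CCC1`

The reactant is a five-membered ring of N1, C9, C4, C2 and C6. N1 carries a methyl group and is bonded to both C9 and C6. C9 is a carbonyl carbon with O7 on it, and it stands between N1 and C4. C4 is a second carbonyl carbon, directly bonded to C9, so the two carbonyl groups stand side by side in the ring. C2 carries a chlorine atom and is joined by a double bond to C6, which carries a cyclobutyl ring.

The reaction as drawn runs `C[N:1]1[C:9](=[O:7])[C:4](=O)[C:2](Cl)=[C:6]1C1CCC1>>C/[N:1]=[C:6](\C1CCC1)[C:2](Cl)=[C:4]=O.[C-:9]#[O+:7]`. The step drawn here, read from left to right, is a loss of carbon monoxide from a pyrrole-2,3-dione to an imidoylketene.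

Comparing the two sides of the arrow, N1-C9 breaks and C9-C4 breaks. The atom common to both breaking bonds is C9, and C9 leaves the ring with O7 as carbon monoxide. Two bonds break and none forms, so the ring is gone on the right-hand side and an open chain remains. In that chain, N1-C6 rises to a double bond, C4-C2 rises to a double bond, and C2-C6 drops to a single bond; in the carbon monoxide, C9-O7 rises to a triple bond. The methyl group stays on N1, the chlorine atom on C2 and the cyclobutyl ring on C6. N1 starts with three neighbours and ends with two, the methyl carbon and C6. C4 also starts with three neighbours and ends with two, its oxygen and C2. C9 starts with three neighbours and ends with O7 alone.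

What follows is electronic energy at B3LYP-D3(BJ)/def2-SVP in the gas phase wherever nothing else is named, with each barrier counted from the minimum at the reactant end of the path. For the bonds, by bond order is meant the Wiberg bond order in the IAO basis. The path has a single stage.

The two bonds to watch both meet at C9. How long are N1-C9 and C9-C4 near the start of the stretch in which they change?

2% into the stretch of the path in which the bonds change, the electronic energy at B3LYP-D3(BJ)/def2-SVP in the gas phase stands at 9.5 kcal/mol above the minimum at the reactant end of the path; N1-C9 is 1.41 Å long (bond order 1.09), C9-C4 is 1.72 Å long (0.77).

Where does the transition state lie?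

The transition state comes at 63% of the stretch of the path in which the bonds change.

How far have the bond changes come there?

Judged by how far the bond changes have come at the transition state, 78% on average (under 40% early, over 60% late), the transition state is late; the per cent of the stretch says where it lies on the way, which is another measure.

How high does the transition state stand?

The calculation finds a barrier in electronic energy above the minimum at the reactant end of the path at B3LYP-D3(BJ)/def2-SVP in the gas phase that comes to 53.4 kcal/mol. Beside it stands a barrier in electronic energy above the minimum at the reactant end of the path at ωB97M-V/def2-TZVP//B3LYP-D3(BJ)/def2-SVP in the gas phase that comes to 51.0 kcal/mol.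

How far do N1 and C4 stand from C9 near the close of the stretch?

98% into the stretch of the path in which the bonds change, the electronic energy at B3LYP-D3(BJ)/def2-SVP in the gas phase stands at 49.9 kcal/mol above the minimum at the reactant end of the path; N1-C9 is 2.51 Å long (bond order 0.11), C9-C4 is 2.79 Å long (0.03). The point at 98% of that stretch is not the path's end: its energy stands 5.1 kcal/mol above the minimum at the product end of the path. The step carries a reaction energy of 44.8 kcal/mol in electronic energy between the minima at the two ends of the path at B3LYP-D3(BJ)/def2-SVP in the gas phase. On the same geometries the more reliable ωB97M-V/def2-TZVP gives this step a reaction energy of +37.2 kcal/mol.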